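`C[C:7](=[CH2:1])[CH-:8][N+:3]#[C:5]c1ccncc1`

I start with the atoms that take part. C7 carries a methyl group and a double bond to the methylene end, C1. C7 is also bonded to C8, a carbon with one hydrogen and a formal negative charge. C8 is bonded to N3, which holds the formal positive charge. N3 is triple-bonded to C5, and C5 bears the pyridine ring. I write the step down: `C[C:7](=[CH2:1])[CH-:8][N+:3]#[C:5]c1ccncc1>>C[C:7]1=[CH:8][N:3]=[C:5](c2ccncc2)[CH2:1]1`. As drawn, from left to right, this step is a 1,5-electrocyclisation of a C-vinyl nitrile ylide.

Now I track the bonds. C5-C1 forms. C7-C1 drops to a single bond. C8-C7 rises to a double bond. C5-N3 is drawn triple on the left and double on the right. The product, as drawn, carries no formal charges and holds a five-membered ring.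

Now the open questions. How high is the climb to the saddle point? Which number do I quote as the barrier? How far does that number move when the level changes and the geometries stay? What does a solvent model do to it?

I need an energy now, so I fix the convention. Unless something else is named, barriers are counted from the reactant at its lowest located minimum and given in electronic energy, in the gas phase, at ωB97M-V/def2-TZVP//B3LYP-D3(BJ)/def2-SVP. On that footing the step has a barrier of 10.3 kcal/mol at ωB97M-V/def2-TZVP//B3LYP-D3(BJ)/def2-SVP in the gas phase, in electronic energy, above the reactant at its lowest located minimum.

Next I keep the structures and change the method. On the geometries optimised at B3LYP-D3(BJ)/def2-SVP, the saddle point's and those of the minima on both sides, the barrier in electronic energy above the reactant at its lowest located minimum in the gas phase comes to 12.9 kcal/mol at B3LYP-D3(BJ)/def2-SVP, 12.5 kcal/mol at B3LYP-D3(BJ)/def2-TZVP, 13.8 kcal/mol at M06-2X/def2-TZVP, 11.8 kcal/mol at PBE0-D3(BJ)/def2-TZVP and 10.3 kcal/mol at ωB97M-V/def2-TZVP. I take the shifts one at a time, each against the geometry's own level. For the first, going from B3LYP-D3(BJ)/def2-SVP to B3LYP-D3(BJ)/def2-TZVP//B3LYP-D3(BJ)/def2-SVP, in electronic energy in the gas phase, moves the barrier, counted from the reactant at its lowest located minimum, by 0.4 kcal/mol: the two values count as about the same. Next, going from B3LYP-D3(BJ)/def2-SVP to M06-2X/def2-TZVP//B3LYP-D3(BJ)/def2-SVP, in electronic energy in the gas phase, moves the barrier, counted from the reactant at its lowest located minimum, by 0.9 kcal/mol: the two values count as about the same. Then, going from B3LYP-D3(BJ)/def2-SVP to PBE0-D3(BJ)/def2-TZVP//B3LYP-D3(BJ)/def2-SVP, in electronic energy in the gas phase, lowers the barrier, counted from the reactant at its lowest located minimum, by 1.1 kcal/mol.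

Last, I swap the medium. I begin with one solvent and its two models. At B3LYP-D3(BJ)/def2-SVP, in electronic energy, a conductor-like polarizable continuum model of acetonitrile in place of the gas phase moves the barrier, counted from the reactant at its lowest located minimum, by 0.3 kcal/mol: the two values count as about the same. Its second model comes next: at B3LYP-D3(BJ)/def2-SVP, in electronic energy, the SMD (solvation model based on density) continuum model of acetonitrile in place of the gas phase moves the barrier, counted from the reactant at its lowest located minimum, by 0.4 kcal/mol: the two values count as about the same. I turn to the other solvent. At B3LYP-D3(BJ)/def2-SVP, in electronic energy, a conductor-like polarizable continuum model of toluene in place of the gas phase moves the barrier, counted from the reactant at its lowest located minimum, by 0.2 kcal/mol: the two values count as about the same. Its second model completes the set: at B3LYP-D3(BJ)/def2-SVP, in electronic energy, the SMD (solvation model based on density) continuum model of toluene in place of the gas phase moves the barrier, counted from the reactant at its lowest located minimum, by 0.5 kcal/mol: the two values count as about the same.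

Where does the step lead? I note a -44.9 kcal/mol reaction energy at B3LYP-D3(BJ)/def2-SVP in the gas phase, in electronic energy, between the minima at the two ends of the path. The calculation finds a -52.8 kcal/mol reaction energy at ωB97M-V/def2-TZVP//B3LYP-D3(BJ)/def2-SVP in the gas phase, in electronic energy, between the minima at the two ends of the path.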